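In `C[C@H:1](C1CCC1)[OH:7].FC[CH:4]=[O:9]>>C[C:1](C1CCC1)=[O:7].FC[CH2:4][OH:9]`, H1-C4 and H7-O9 have to form, and H1-C1 and O7-H7 have to break. As drawn, from left to right, this step is an uncatalysed transfer of two hydrogens from an alcohol to a carbonyl group.

I take the alcohol in hand. In `C[C@H:1](C1CCC1)[OH:7]`, C1 carries a methyl group, a cyclobutyl ring, O7 and H1, and O7 carries H7. The ring has four carbons. Now the other partner. In `FC[CH:4]=[O:9]`, C4 carries a fluoromethyl group, a hydrogen of its own and a double bond to O9. So H1 has to go from C1 to C4, and H7 has to go from O7 to O9. C1-O7 rises to a double bond, and C4-O9 drops to a single bond. The ring and the fluorine stand outside all of this. What stands on the right side is `CC(=O)C1CCC1`, a ketone, and `OCCF`, an alcohol that keeps its fluorine. That is my map of the atoms, and I commit to it. Two hydrogens cross between the two molecules, and I want to know where each of them stands along the path.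

The setting, unless another is named: electronic energy, B3LYP-D3(BJ)/def2-SVP, the gas phase, with a barrier measured from the complex of the two partners. Bond orders are Wiberg bond orders in the IAO basis.

I turn to H1 and H7 and the four bonds they sit in. At 4% of the stretch of the path in which the bonds change, the electronic energy at B3LYP-D3(BJ)/def2-SVP in the gas phase is 10.9 kcal/mol above the complex of the two partners, with H1-C4 at 1.78 Å (bond order 0.08), H7-O9 at 1.76 Å (0.08), H1-C1 at 1.11 Å (0.84), O7-H7 at 0.98 Å (0.79).

How high is the top of the path? The calculation gives a barrier of 24.2 kcal/mol above the complex of the two partners, in electronic energy at B3LYP-D3(BJ)/def2-SVP in the gas phase. Right beside it stands a barrier of 30.4 kcal/mol above the complex of the two partners, in electronic energy at ωB97M-V/def2-TZVP//B3LYP-D3(BJ)/def2-SVP in the gas phase.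

Where does the transition state lie? 52% of the stretch of the path in which the bonds change lies before the transition state. Judged by how far the bond changes have come at the transition state, 47% on average (under 40% early, over 60% late), the transition state is central; the per cent of the stretch says where it lies on the way, which is another measure.

How does H1 stand between C1 and C4 at the transition state? H1-C1 and H1-C4 are about equally far along at the transition state. And how does H7 stand between O7 and O9 at the transition state? H7-O9 and O7-H7 are about equally far along at the transition state.

Do the two breaking bonds, H1-C1 and O7-H7, change together or one after the other? Along the path H1-C1 and O7-H7 change together. Along the path the bonds change in one stage.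

Now the bonds around H1 and H7 once more. At 99% of the stretch of the path in which the bonds change, the electronic energy at B3LYP-D3(BJ)/def2-SVP in the gas phase is 0.6 kcal/mol above the complex of the two partners, with H1-C4 at 1.10 Å (bond order 0.90), H7-O9 at 0.98 Å (0.76), H1-C1 at 1.97 Å (0.04), O7-H7 at 1.64 Å (0.11). From the point at 99% of that stretch the energy has 9.3 kcal/mol yet to fall to the minimum at the product end of the path. The balance of the step is a reaction energy of -8.7 kcal/mol between the minima at the two ends of the path, in electronic energy at B3LYP-D3(BJ)/def2-SVP in the gas phase.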